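The starting material `C1CC[C:9]2(C1)[CH2:7][O:6][O:8][O:5]2` is a spiro compound: a cyclopentane ring shares the carbon C9 with a five-membered ring that holds three oxygens in a row, O5, O8 and O6, and the methylene carbon C7. C9 carries two ring carbons of the cyclopentane, O5 and C7. C7 carries only its hydrogens, O6 and C9. In the step at hand C9-C7 breaks and O8-O6 breaks. O6-C7 rises to a double bond and leaves as formaldehyde, `C=O`. C9-O5 rises to a double bond, and what remains is `[O-:8][O+:5]=[C:9]1CCCC1`, drawn with a positive charge on O5 and a negative charge on O8.

From the structures alone, the forecaster mistakenly reasoned that the reverse reaction would turn a charged species with a weak oxygen-oxygen bond into ordinary single bonds, though in fact that bond stays and a second weak one, O8-O6, forms. It reasoned that the reverse would therefore release a great deal of energy and that the ring opening should cost as much. The forecaster assumed that the reverse addition would need almost no activation, so the saddle point was expected to lie only slightly above the separated products.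

To put energies on this a convention is needed: the level is ωB97M-V/def2-TZVP//B3LYP-D3(BJ)/def2-SVP in the gas phase and the energies are given in electronic energy, unless something else is named; a barrier is counted from the reactant at its lowest located minimum. For the climb to the saddle point the calculation gives a barrier of 23.5 kcal/mol in electronic energy above the reactant at its lowest located minimum at ωB97M-V/def2-TZVP//B3LYP-D3(BJ)/def2-SVP in the gas phase. On the height of that climb, the blind forecast of 53.0 kcal/mol for the barrier in electronic energy above the reactant at its lowest located minimum at ωB97M-V/def2-TZVP//B3LYP-D3(BJ)/def2-SVP in the gas phase came out 29.5 kcal/mol too high. The balance between the two sides comes out as a reaction energy in electronic energy between the separate, relaxed molecules of the two sides at ωB97M-V/def2-TZVP//B3LYP-D3(BJ)/def2-SVP in the gas phase that comes to 2.1 kcal/mol. The blind forecast of 48.0 kcal/mol for the reaction energy in electronic energy between the separate, relaxed molecules of the two sides at ωB97M-V/def2-TZVP//B3LYP-D3(BJ)/def2-SVP in the gas phase came out 45.9 kcal/mol too high. At this level the saddle point lies further above the separated products than forecast, so the reverse addition needs more activation than was assumed.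

The same saddle point can be quoted in other kinds of energy. As for the vibrations, going from electronic energy to electronic energy with zero-point energy at B3LYP-D3(BJ)/def2-SVP in the gas phase lowers the barrier, counted from the reactant at its lowest located minimum, by 1.8 kcal/mol. The thermal terms come next, and with them the step has a barrier of 21.7 kcal/mol in enthalpy above the reactant at its lowest located minimum at ωB97M-V/def2-TZVP//B3LYP-D3(BJ)/def2-SVP in the gas phase. With harmonic entropy included the calculation finds a barrier of 22.1 kcal/mol in free energy (harmonic, 1 atm) above the reactant at its lowest located minimum at ωB97M-V/def2-TZVP//B3LYP-D3(BJ)/def2-SVP in the gas phase. When the soft vibrations are handled differently, the result is a barrier of 21.7 kcal/mol in free energy (low modes after Grimme, 1 atm) above the reactant at its lowest located minimum at ωB97M-V/def2-TZVP//B3LYP-D3(BJ)/def2-SVP in the gas phase. A free energy also depends on its standard state, which for dissolved species is taken as a concentration of one mole per litre in place of a pressure of one atmosphere. On that standard state the ring opening shows a barrier of 22.1 kcal/mol in free energy (harmonic, 1 M) above the reactant at its lowest located minimum at ωB97M-V/def2-TZVP//B3LYP-D3(BJ)/def2-SVP in the gas phase.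

There remains the question of where the count begins. Following the path back from the saddle point leads to a minimum of the reactant that is a starting point of its own, and from there the step has a barrier of 23.2 kcal/mol in electronic energy above the minimum at the reactant end of the path at ωB97M-V/def2-TZVP//B3LYP-D3(BJ)/def2-SVP in the gas phase. ωB97M-V/def2-TZVP puts the barriers of this class too high, and here B3LYP-D3(BJ)/def2-SVP happens to be the better guide: in the gas phase it gives this step an electronic barrier of 13.6 kcal/mol above the minimum at the reactant end of the path.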